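`C=CC[N+:9](=[CH2:4])[O-:5].CN(C)C(=O)[CH:7]=[CH2:8]`

Notes to self on this step. Two bonds have to be made: C4-C8 and O5-C7. C4-N9 drops to a single bond, C8-C7 drops to a single bond, and no bond is drawn as broken. N9-O5 is drawn single on both sides, but its ends change formally: N9 carries a formal plus charge and O5 a formal minus charge on the left, and both are neutral on the right.

The reaction as drawn: `C=CC[N+:9](=[CH2:4])[O-:5].CN(C)C(=O)[CH:7]=[CH2:8]>>C=CC[N:9]1[CH2:4][CH2:8][C@@H:7](C(=O)N(C)C)[O:5]1`.

As drawn, from left to right, this step is a 1,3-dipolar cycloaddition of a nitrone to an alkene.

Reading the left side: in the first partner, C4 is a methylene end doubly bonded to N9, O5 hangs on N9 by a single bond, and N9 also carries an allyl group. In the second partner, C7 and C8 are the two alkene carbons: C8 is the bare methylene end, and C7 carries the dimethylamide group. The allyl double bond is drawn the same on both sides. So C4 ends up joined to C8 and O5 to C7, and the dimethylamide group lands on the ring carbon next to O5. The ring drawn on the right has five atoms: N9, C4, C8, C7 and O5, with N9 keeping its allyl group. The transition state in the calculation is endo and s-cis, and the oxygen of the carbonyl group on C7 stands on the same side of its bond to C7 as the double bond C8-C7.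

Conventions for the numbers: unless something else is named, barriers are counted from the complex of the two partners and given in electronic energy, in the gas phase, at B3LYP-D3(BJ)/def2-SVP. The bond orders are of Wiberg's kind, in the IAO basis.

The atoms to watch along the path are C4 with C8 and O5 with C7: 24% of the way along the stretch of the path in which the bonds change, the electronic energy at B3LYP-D3(BJ)/def2-SVP in the gas phase lies 7.5 kcal/mol above the complex of the two partners; C4-C8 measures 2.39 Å (bond order 0.18), O5-C7 measures 2.42 Å (0.12).

Where on the path does the transition state for C4-C8 and O5-C7 lie? The transition state comes at 46% of the stretch of the path in which the bonds change.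

How high is that transition state? Over C4-C8 and O5-C7 the calculation gives a barrier of 11.2 kcal/mol in electronic energy above the complex of the two partners at B3LYP-D3(BJ)/def2-SVP in the gas phase, and beside it a barrier of 15.2 kcal/mol in electronic energy above the complex of the two partners at ωB97M-V/def2-TZVP//B3LYP-D3(BJ)/def2-SVP in the gas phase.

How far have C4-C8 and O5-C7 changed at that transition state? At the transition state the two forming bonds stand, on average, at 38% of their change in bond order; under 40% counts as early and over 60% as late, so it is early; the per cent of the stretch measures something else, the place on the way.

For C4-C8 and O5-C7, along the path the bonds change in one stage.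

Back to C4 with C8 and O5 with C7 once more: 96% of the way along the stretch of the path in which the bonds change, the electronic energy at B3LYP-D3(BJ)/def2-SVP in the gas phase lies 14.0 kcal/mol below the complex of the two partners; C4-C8 measures 1.57 Å (bond order 0.96), O5-C7 measures 1.63 Å (0.82).

At 96% of that stretch the path is not yet at its end: the energy there lies 7.7 kcal/mol above the minimum at the product end of the path. The step carries a reaction energy that comes to -21.7 kcal/mol in electronic energy between the minima at the two ends of the path at B3LYP-D3(BJ)/def2-SVP in the gas phase.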